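The 2-furyl member: `CC/[N:2]=[C:8](\C)[N:6](c1ccco1)[C:3](C)=O>>CC[N:2](/[C:8](C)=[N:6]/c1ccco1)[C:3](C)=O`. The isopropyl member: `CC/[N:2]=[C:8](\C)[N:6](C(C)C)[C:3](C)=O>>CC[N:2](/[C:8](C)=[N:6]/C(C)C)[C:3](C)=O`.

As drawn, from left to right, either reaction is a 1,3-shift of an acyl group between the two nitrogens of an amidine.

Same in both reactions: an amidine whose central carbon, C8, carries a methyl group, a double bond to N2 and a single bond to N6. N2 bears an ethyl group. N6 bears an acetyl group, attached through its carbonyl carbon C3, plus the one group that differs.

Bond changes are identical in the two members: C3-N2 forms and C3-N6 breaks. Along with that, N6-C8 rises to a double bond and C8-N2 drops to a single bond.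

Now the change itself, which stands directly on N6, a reacting atom that gives up its bond to C3. The 2-furyl member has a five-membered ring there, made of four carbons and one oxygen, bound through a ring carbon next to that oxygen. The isopropyl member has a carbon bearing two methyl groups.

Products: C3 now stands on N2, which carries the ethyl group, the acetyl group and C8. C8 still has its methyl group. N6 has the varied group and its double bond to C8. Each product is again an amidine, acetylated at N2.

No structure is optimised anew for either level: the geometries are those of B3LYP-D3(BJ)/def2-SVP; two barriers that lie 1.0 kcal/mol or less apart count as too close to call; a barrier means, for both members, the height above the reactant at its lowest located minimum; all barriers here are electronic energies in the gas phase.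

The 2-furyl member comes to a barrier of 24.4 kcal/mol at B3LYP-D3(BJ)/def2-SVP, the isopropyl member to one of 27.0 kcal/mol: the two lie 2.6 kcal/mol apart, and the 2-furyl member has the lower barrier.

At ωB97M-V/def2-TZVP the calculation gives 27.8 kcal/mol for the 2-furyl member and 28.1 kcal/mol for the isopropyl member; at 0.3 kcal/mol apart the two are too close to call.

Set against B3LYP-D3(BJ)/def2-SVP, ωB97M-V/def2-TZVP moves the 2-furyl member's barrier by +3.4 kcal/mol and the isopropyl member's by +1.1 kcal/mol: the gap (the isopropyl member's barrier less the 2-furyl member's) goes from +2.6 kcal/mol to +0.3 kcal/mol and so moves by 2.3 kcal/mol.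

With 71 pairs of 64 reactions of this class counted, a single barrier moves by a median of 1.6 kcal/mol, the gap of a pair by a median of 0.7 kcal/mol, signs left aside; eight of ten gaps keep within 1.9 kcal/mol; 50 of the pairs have a gap that is called at B3LYP-D3(BJ)/def2-SVP: at ωB97M-V/def2-TZVP the order is kept in 39 of these, turned round in none and too close to call in 11; this pair is among those counted.

Where a further pair of the class comes in, the gap at ωB97M-V/def2-TZVP is estimated as the gap at B3LYP-D3(BJ)/def2-SVP, plus or minus 1.9 kcal/mol in eight cases of ten; a barrier by itself moves by 1.6 kcal/mol in the median, at least twice as far as a gap (0.7 kcal/mol); these numbers are on the change of level alone, not on how true either level is.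

With 2.3 kcal/mol, the move of this pair's gap lies beyond the 1.9 kcal/mol that eight of ten keep; the 2-furyl member has the lower barrier at B3LYP-D3(BJ)/def2-SVP; at ωB97M-V/def2-TZVP the two are too close to call.

How often such an estimate holds was counted on some computed cases of the class; for further cases it may hold less often.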